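A: Read the groups off the structures as drawn: `Cc1cc(O[Si](C)(C)C)c[c:4]([N:6]=[N+:5]=[N-:8])[n:1]1>>Cc1cc(O[Si](C)(C)C)c[c:4]2[n:6][n:5][n:8][n:1]12`. Ring nitrogen N1 has C4 on one side, and C4 carries the azide group through N6. On its other side N1 has a carbon bearing a methyl group, and a trimethylsiloxy group stands para to N1.

B: And which bond forms?

A: The azide end N8 reaches the ring nitrogen, and N1-N8 forms. The product has a five-membered ring fused to the six-membered one. As drawn, from left to right, this step is an azide-tetrazole ring closure.

B: What would one expect from the structures, before any number?

A: The forecaster reasoned that the oxygen lone pair would push electron density onto N1 and lower the barrier. It expected the methyl group to help weakly. The forecaster argued that bending the azide would cost energy, so the closure should still have a barrier. The new fused ring and the donor groups should leave the product as the lower minimum.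

B: How high is the climb?

A: Unless something else is named, barriers are counted from the reactant at its lowest located minimum and given in electronic energy, in the gas phase, at ωB97M-V/def2-TZVP//B3LYP-D3(BJ)/def2-SVP. The calculation arrives at a barrier that comes to 19.1 kcal/mol above the reactant at its lowest located minimum, in electronic energy at ωB97M-V/def2-TZVP//B3LYP-D3(BJ)/def2-SVP in the gas phase. The blind forecast of 22.0 kcal/mol for the barrier in electronic energy above the reactant at its lowest located minimum at ωB97M-V/def2-TZVP//B3LYP-D3(BJ)/def2-SVP in the gas phase was 2.9 kcal/mol too high.

B: What comes next?

A: Zero-point energy enters, and the figure is a barrier that comes to 18.7 kcal/mol above the reactant at its lowest located minimum, in electronic energy with zero-point energy at ωB97M-V/def2-TZVP//B3LYP-D3(BJ)/def2-SVP in the gas phase. The enthalpy of activation is the difference in enthalpy between the saddle point and the reactant, the heat term of the climb with no entropy term in it. Here we have a barrier that comes to 18.1 kcal/mol above the reactant at its lowest located minimum, in enthalpy at ωB97M-V/def2-TZVP//B3LYP-D3(BJ)/def2-SVP in the gas phase.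

B: And free energy?

A: The harmonic treatment yields a barrier that comes to 19.7 kcal/mol above the reactant at its lowest located minimum, in free energy (harmonic, 1 atm) at ωB97M-V/def2-TZVP//B3LYP-D3(BJ)/def2-SVP in the gas phase. The low-mode treatment yields a barrier that comes to 19.4 kcal/mol above the reactant at its lowest located minimum, in free energy (low modes after Grimme, 1 atm) at ωB97M-V/def2-TZVP//B3LYP-D3(BJ)/def2-SVP in the gas phase. With the other standard state, the harmonic form shows a barrier that comes to 19.7 kcal/mol above the reactant at its lowest located minimum, in free energy (harmonic, 1 M) at ωB97M-V/def2-TZVP//B3LYP-D3(BJ)/def2-SVP in the gas phase.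

B: Now hold the structures and vary the functional.

A: Level after level on the same structures (the saddle point and the minima on both sides, from B3LYP-D3(BJ)/def2-SVP), the barrier in electronic energy above the reactant at its lowest located minimum in the gas phase reads 19.3 kcal/mol at B3LYP-D3(BJ)/def2-SVP, 19.4 kcal/mol at B3LYP-D3(BJ)/def2-TZVP, 21.5 kcal/mol at M06-2X/6-311+G(d,p), 20.6 kcal/mol at ωB97X-D/def2-SVP and 19.1 kcal/mol at ωB97M-V/def2-TZVP.

B: Any solvent?

A: At B3LYP-D3(BJ)/def2-SVP, in electronic energy, the SMD (solvation model based on density) continuum model of toluene in place of the gas phase lowers the barrier, counted from the reactant at its lowest located minimum, by 1.3 kcal/mol. At B3LYP-D3(BJ)/def2-SVP, in electronic energy, the SMD (solvation model based on density) continuum model of acetonitrile in place of the gas phase lowers the barrier, counted from the reactant at its lowest located minimum, by 2.0 kcal/mol.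

B: Where does the step lead?

A: The path shows a reaction energy that comes to -5.6 kcal/mol between the minima at the two ends of the path, in electronic energy at ωB97M-V/def2-TZVP//B3LYP-D3(BJ)/def2-SVP in the gas phase. The blind forecast of -6.0 kcal/mol for the reaction energy in electronic energy between the reactant and the product, each at its lowest located minimum at ωB97M-V/def2-TZVP//B3LYP-D3(BJ)/def2-SVP in the gas phase was 0.4 kcal/mol too low, which counts as a hit.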